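Where on its path does the saddle point of the step `[CH2:1]=[N+:6]=[N-:3].C/[CH:8]=[N:7]/c1ccc(F)cc1>>C[C@@H:8]1[CH2:1][N:6]=[N:3][N:7]1c1ccc(F)cc1` lie, and where does that place the step among the others of its class?

C1-C8 and N3-N7 are the two bonds that have to be made, and no bond has to be broken outright. C1-N6 drops to a single bond, C8-N7 drops to a single bond, and N6-N3 is drawn double on both sides of the arrow. The step drawn here, read from left to right, is a 1,3-dipolar cycloaddition of a diazo compound to an imine.

The diazo compound is `[CH2:1]=[N+:6]=[N-:3]`. Its C1 is a methylene end that carries two hydrogens and no other group, N6 is the central nitrogen with the formal positive charge, and N3 is the terminal nitrogen with the formal negative charge. The imine is `C/[CH:8]=[N:7]/c1ccc(F)cc1`. Its C8 carries a methyl group and one hydrogen, its N7 carries a para-fluorophenyl ring, and the drawing sets the methyl group and that ring trans across C8-N7. The fluorine sits on the ring opposite the carbon bonded to N7, away from the reacting atoms as drawn.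

The two molecules join end to end. C1, the carbon end of the diazo compound, takes C8, the imine carbon with the methyl group, as its new neighbour, and the new bond C1-C8 joins carbon to carbon. N3, the terminal nitrogen, takes N7, the imine nitrogen with the aryl ring, and the new bond N3-N7 joins nitrogen to nitrogen. At the saddle point the reacting atoms C1, N6, N3, N7 and C8 form a ring of five atoms.

The product is `C[C@@H:8]1[CH2:1][N:6]=[N:3][N:7]1c1ccc(F)cc1`. In it C8 is bonded to the methyl group, one hydrogen, C1 and N7, and it is drawn with a defined configuration. C1 is a methylene group between C8 and N6, N6 is double-bonded to N3, and N3 is single-bonded to N7, which keeps its aryl ring.

How far a bond has come means the share that it has made of its change in Wiberg bond order between the path's two ends; energies are electronic, at B3LYP-D3(BJ)/def2-SVP, in the gas phase, counted from the complex of the two partners. 20.0 kcal/mol is the barrier, -20.1 kcal/mol the reaction energy. The saddle point in numbers: C1-C8 2.02 Å (bond order 0.48) and N3-N7 2.38 Å (bond order 0.23). The 53 steps of its class, computed alike, have a median of 37% for how far the two forming bonds have come at the saddle point, and eight of ten lie between 33% and 41%; here it is 34% on the mean: this step lies at the lower edge of that span, within a point of its end. These steps split at their median reaction energy, -14.6 kcal/mol: the more downhill half has its saddle points at a median of 34%, the other half at 40%: in this class the bonds have come less far at the saddle points of the more downhill steps; this step is of the more downhill half. Its class beside two others computed alike, in the order of their median reaction energies; each gives that median and the median of how far the bonds have come at the saddle points: an uncatalysed four-centre hydrosilylation of a carbonyl group, 44 steps: -36.5 kcal/mol, 42%; this step's class, 53 steps: -14.6 kcal/mol, 37%; a [2+2] cycloreversion of a 4-alkylidene beta-lactone to two ketenes, 53 steps: +24.5 kcal/mol, 57%. Of every 100 steps of this step's class 60 have the bond in C1-C8's place further along at the saddle point, 0 the one in N3-N7's place, and in 40 the two are level or no call can be made; in this step C1-C8 is the further along. In this step's class the bonds have come within 4 points of the class's median in eight of ten or more of the steps: so much to allow for on a next step of the class; less far the more downhill that next step is.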